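Which bonds change in `FC(F)(F)[C:4]#[CH:6].Cl[B:5](Cl)[Cl:3]>>FC(F)(F)/[C:4](=[CH:6]/[B:5](Cl)Cl)[Cl:3]`, and what barrier does the calculation give this step?

The trifluoromethyl group sits on C4 of the alkyne `FC(F)(F)[C:4]#[CH:6]`, and C4 is joined by a triple bond to C6, the terminal carbon, which carries one hydrogen. The second molecule, `Cl[B:5](Cl)[Cl:3]`, is boron trichloride: B5 carries three chlorine atoms and no other substituent, and one of these chlorines is Cl3. As drawn, from left to right, this step is a haloboration of an alkyne, boron and the halogen adding to one side over four centres.

At the terminal end of the alkyne, C6-B5 forms and joins boron to the carbon that carries hydrogen. At the other alkyne carbon, C4-Cl3 forms, directly beside the trifluoromethyl group. B5-Cl3 breaks, and Cl3 leaves boron for C4. C6-C4, drawn triple in the alkyne, is drawn double in the product. C4 now bears Cl3 and the trifluoromethyl group, and C6 bears its hydrogen and a dichloroboryl group, B5 with its two remaining chlorine atoms.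

On geometries from B3LYP-D3(BJ)/def2-SVP throughout: electronic energies in the gas phase, with barriers from the separated molecules. This step's barrier reads 19.8 kcal/mol at B3LYP-D3(BJ)/def2-SVP and 24.1 kcal/mol at ωB97M-V/def2-TZVP, a move by +4.3 kcal/mol. Of its class 53 steps are computed alike: for them that move has a median of +4.2 kcal/mol, and eight of ten lie between +2.6 kcal/mol and +4.9 kcal/mol: this step lies inside that span. For a next step computed alike expect the barrier at ωB97M-V/def2-TZVP within 1.6 kcal/mol of its barrier at B3LYP-D3(BJ)/def2-SVP plus the class's median: it held in eight of ten or more of these steps. With nothing added this step's barriers at B3LYP-D3(BJ)/def2-SVP and at ωB97M-V/def2-TZVP lie 4.3 kcal/mol apart; once the median is added the distance is 0.1 kcal/mol (the sum: 24.0 kcal/mol): within the allowance. The 53 steps counted include this step.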